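`CC[N+:4](=[CH2:1])[O-:6].COc1cccc([C:7]#[CH:9])c1`

The ring I look at is the one at the saddle point, five atoms in all, C1, N4, O6, C7 and C9, and this is the step they belong to: `CC[N+:4](=[CH2:1])[O-:6].COc1cccc([C:7]#[CH:9])c1>>CC[N:4]1[CH2:1][CH:9]=[C:7](c2cccc(OC)c2)[O:6]1`. On the left sits `[CH2:1]=[N+:4]([O-:6])CC`: N4 carries the ethyl group and a positive charge, O6 carries a negative charge, and C1 is a methylene end double-bonded to N4. Its partner is `[CH:9]#[C:7]c1cccc(OC)c1`, with a terminal triple bond: C9 bears the hydrogen, and C7 bears the aryl ring with its methoxy group.

With a pencil I join the ends as drawn. C1 meets C9 and O6 meets C7, so two new bonds form, C1-C9 and O6-C7. C1-N4 drops to a single bond. C9-C7 is drawn triple on the left and double on the right. N4 and O6 stay bonded to each other in the drawn product, and the aryl ring ends up on C7, right next to O6.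

As drawn, from left to right, this step is a 1,3-dipolar cycloaddition of a nitrone to an alkyne.

Two things are open for anyone planning this reaction. How high does the saddle point lie above the two starting molecules? And how far does that figure, and the reaction energy, differ from one level to another?

The saddle point and the minima on both sides were optimised at B3LYP-D3(BJ)/def2-SVP in the gas phase. Unless something else is named, an energy here is an electronic energy at B3LYP-D3(BJ)/def2-SVP in the gas phase and a barrier is counted from the separated molecules. Here the calculation gives a barrier of 6.9 kcal/mol above the separated molecules, in electronic energy at B3LYP-D3(BJ)/def2-SVP in the gas phase. For the whole step from left to right it has a reaction energy that comes to -50.9 kcal/mol between the separate, relaxed molecules of the two sides, in electronic energy at B3LYP-D3(BJ)/def2-SVP in the gas phase.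

Now the structures stay put. First comes B3LYP/6-31G(d). Its figure for the saddle point is a barrier of 13.5 kcal/mol above the separated molecules, in electronic energy at B3LYP/6-31G(d)//B3LYP-D3(BJ)/def2-SVP in the gas phase. From B3LYP-D3(BJ)/def2-SVP to B3LYP/6-31G(d)//B3LYP-D3(BJ)/def2-SVP the barrier, counted from the separated molecules, rises by 6.6 kcal/mol; both barriers are in electronic energy in the gas phase. The step as a whole comes out with a reaction energy that comes to -45.8 kcal/mol between the separate, relaxed molecules of the two sides, in electronic energy at B3LYP/6-31G(d)//B3LYP-D3(BJ)/def2-SVP in the gas phase.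

Next comes PBE0-D3(BJ)/def2-SVP, on those very structures. For the saddle point we now read a barrier of 5.5 kcal/mol above the separated molecules, in electronic energy at PBE0-D3(BJ)/def2-SVP//B3LYP-D3(BJ)/def2-SVP in the gas phase. From B3LYP-D3(BJ)/def2-SVP to PBE0-D3(BJ)/def2-SVP//B3LYP-D3(BJ)/def2-SVP the barrier, counted from the separated molecules, falls by 1.4 kcal/mol; both barriers are in electronic energy in the gas phase. The two ends of the step are then set apart by a reaction energy that comes to -58.6 kcal/mol between the separate, relaxed molecules of the two sides, in electronic energy at PBE0-D3(BJ)/def2-SVP//B3LYP-D3(BJ)/def2-SVP in the gas phase.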